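How high is the barrier for this step? We turn to the board: `[Rh+2:3]<-1<-2<-3<-4(<-[n:6]5c6c(ccn6C(C)C)c(C(Nc6ncccc6)=O)cc5-c5[cH:1]ccs5)([O:2]C(C)=[O:5])<-[c]5(C)[c]4([c]1([c-]3([c]52C)C)C)C>>[Rh+2:3]<-1<-2<-3<-45(<-[n:6]6c(cc(c7ccn(c67)C(C)C)C(Nc6ncccc6)=O)-c6[c:1]5ccs6)(<-[O:2]=C([OH:5])C)<-[c]5(C)[c-]1(C)[c]4([c]3(C)[c]52C)C`

At the start Rh3 holds pentamethylcyclopentadienyl and acetate, and N6 of the fused pyridine ring sits on the metal as well. Behind the energies and coordinates stands OrbMol v2, a neural network potential. Arrows mark ligand atoms that lend electrons to the metal, and neighbouring carbons with arrows are held side-on as one unit. A thiophene ring hangs from the pyridine ring beside N6, and it carries C1 and H1. At the start C1 touches Rh3, a contact that is not drawn. As drawn, Rh3-C1 and H1-O5 form, and C1-H1 breaks, giving a five-membered ring through Rh3, N6 and C1. What happens here is a carbon-hydrogen cleavage at rhodium in which a bound carboxylate takes the hydrogen. The complex holds one positive charge in all, and the counterion was left out. This is a single step of the cycle, from a complex treated as already formed. The start is the form with one arm of the carboxylate free, and the cost of reaching it from the chelate is left out.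

The forecaster, who had the structures, the kind of step and a remark on the starting form and no number, saw an electron-poor cationic rhodium centre whose thiophene already leaned C1 onto Rh3, with the free oxygen O5 waiting near H1, and judged that little reorganisation remained. It reasoned that the electron-rich thiophene would donate well to the cationic metal, that the new chelate ring was a comfortable five-membered one, and that the methyl groups on the metal-held ring eased the charge demand without blocking access, and it therefore looked for a modest barrier counted from this prepared form. It thought the product gained a strong Rh3-C1 bond and kept a neutral acetic acid on the metal through O2, and that trading a basic anionic ligand for an aryl-type one made the step mildly downhill. It pictured the saddle point as a concerted proton shuttle with the metal-carbon bond nearly formed. It took the C1-H1 bond as clearly stretched but the transfer as not late, given the electron-rich ring and the downhill step.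

We now put the calculation on the board. OrbMol v2 approximates ωB97M-V/def2-TZVPD; a small network taught at that level on similar steps corrected the electronic energies. Zero-point energy is not part of the electronic energies, and a hydrogen moves in this step. The scale is gas-phase electronic energy, from the starting form. We find a climb of 7.2 kcal/mol to the saddle point. The path started from a single starting conformer. For the barrier the guess was 10.0 kcal/mol, 2.8 kcal/mol too high. Counted from the start, the final form is 7.8 kcal/mol lower. The forecast of -6.0 kcal/mol for end minus start lay 1.8 kcal/mol too high.

We turn next to the atoms around the metal. Rh3-C1 is 2.20 Å at the transition state, against 2.53 Å in the reactant form and 2.02 Å in the product form. For Rh3-C1 in the transition state the guess, 2.20 Å, equals what was computed. At the saddle point Rh3-O2 measures 2.11 Å; it is 2.08 Å in the reactant form and 2.17 Å in the product form. The angle O2-Rh3-C1 is 94° at the saddle point. At the transition state the angle N6-Rh3-C1 is 77°, in the product form 79°. Now we follow the hydrogen between C1 and O5. At the transition state the angle C1-H1-O5 comes to 170°. H1-O5 moves from 1.31 Å at the transition state to 0.98 Å in the product form. C1-H1 goes from 1.09 Å in the reactant form to 1.31 Å in the transition structure. For C1-H1 at the saddle point the guess stood at 1.33 Å, 0.02 Å too long.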